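Along which paths can this diene and this aldehyde join, and how high is each barrier?

The bonds to make join the diene `Cl[C:8]1=[CH:5]C[CH:6]=[CH:7]1` to the aldehyde `c1coc(C[CH:3]=[O:2])n1`: C3 and O2 each take a new bond to a ring carbon. The diene is a ring of five carbons. C5 is double-bonded to C8, which bears the chlorine, C6 is double-bonded to C7, and a methylene carbon links C5 and C6. In the aldehyde, C3 carries a methylene group that leads to a five-membered ring holding oxygen and nitrogen.

There are two ways to pair these atoms. In the meta orientation the reaction runs `Cl[C:8]1=[CH:5]C[CH:6]=[CH:7]1.c1coc(C[CH:3]=[O:2])n1>>Cl[C:8]1=[CH:7][C@@H:6]2C[C@H:5]1[C@H:3](Cc1ncco1)[O:2]2`, with C5-C3 and C6-O2 as the new bonds. In the para orientation it runs `Cl[C:8]1=[CH:5]C[CH:6]=[CH:7]1.c1coc(C[CH:3]=[O:2])n1>>Cl[C:8]1=[CH:7][C@H:6]2C[C@@H:5]1[O:2][C@H:3]2Cc1ncco1`, with C6-C3 and C5-O2 as the new bonds. In both orientations, C3-O2 drops to a single bond, C5-C8 and C7-C6 drop to single bonds, and C8-C7 rises to a double bond. At the transition state of each path the reacting atoms form a ring of six atoms.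

Each orientation then comes in two forms with the same bonds, and these go by the names endo and exo. The endo meta path leads to `ClC1=C[C@@H]2C[C@H]1[C@H](Cc1ncco1)O2`, the endo para path to `ClC1=C[C@H]2C[C@@H]1O[C@H]2Cc1ncco1`, the exo meta path to `ClC1=C[C@H]2C[C@@H]1[C@H](Cc1ncco1)O2` and the exo para path to `ClC1=C[C@H]2C[C@@H]1O[C@@H]2Cc1ncco1`.

That leaves the open questions. How far has each new bond come at each transition state? How high is each barrier? Does the name endo or exo make a difference within one orientation?

Take the bonds now. By bond order is meant the Wiberg bond order in the IAO basis, by charge the IAO charge, at B3LYP-D3(BJ)/def2-SVP. Start with the meta orientation on the endo side: C5-C3 stands at 54% of its change in bond order at the transition state of the endo meta path, and C6-O2 stands at 35% of its change in bond order. For its para counterpart, C6-C3 stands at 54% of its change in bond order at the transition state of the endo para path, and C5-O2 stands at 37% of its change in bond order. Over on the exo side, C5-C3 stands at 56% of its change in bond order at the transition state of the exo meta path, and C6-O2 stands at 32% of its change in bond order. The last of the four completes the set: C6-C3 stands at 54% of its change in bond order at the transition state of the exo para path, and C5-O2 stands at 36% of its change in bond order.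

Now the energies. The level is ωB97M-V/def2-TZVP//B3LYP-D3(BJ)/def2-SVP in the gas phase, the energies are given in electronic energy and a barrier is counted from the separated molecules, unless something else is named. Set side by side in the calculation, in rising order of the barrier in electronic energy above the separated molecules at ωB97M-V/def2-TZVP//B3LYP-D3(BJ)/def2-SVP in the gas phase: the endo meta path, 15.6 kcal/mol; the exo meta path, 17.7 kcal/mol, and the endo para path, 18.1 kcal/mol, about the same; the exo para path, 20.6 kcal/mol. For the two meta paths, the barrier in electronic energy above the separated molecules at ωB97M-V/def2-TZVP//B3LYP-D3(BJ)/def2-SVP in the gas phase of the endo meta path lies 2.1 kcal/mol below that of the exo meta path, and the endo meta path is favoured over the exo meta path, of the paths computed. Between the two endo paths, the barrier in electronic energy above the separated molecules at ωB97M-V/def2-TZVP//B3LYP-D3(BJ)/def2-SVP in the gas phase of the endo para path lies 2.5 kcal/mol above that of the endo meta path. Across all four, the computed barriers span a range of 5.0 kcal/mol between the lowest and the highest value of the barrier in electronic energy above the separated molecules at ωB97M-V/def2-TZVP//B3LYP-D3(BJ)/def2-SVP in the gas phase in the series.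

Where does each transition state stand on its path? The transition state is central in all four paths.

Which of the two new bonds has come further on each path? C5-C3 is further along than C6-O2 at the transition state of the endo meta path, and at the transition state of the endo para path, C6-C3 is further along than C5-O2. On the exo side the answer runs like this: C5-C3 is further along than C6-O2 at the transition state of the exo meta path, and at the transition state of the exo para path, C6-C3 is further along than C5-O2.

What charge do the four atoms of the new bonds carry at the transition states of the two endo paths? On the diene side the optimised structure has -0.15 e on C5 at the transition state of the endo meta path and 0.01 e on C6. On the aldehyde side stand 0.16 e on C3 and -0.48 e on O2. Its para counterpart has -0.14 e on C6 at the transition state of the endo para path and 0.00 e on C5. Its aldehyde side carries 0.15 e on C3 and -0.47 e on O2.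

And what of the products? In rising order of the reaction energy in electronic energy between the separate, relaxed molecules of the two sides at ωB97M-V/def2-TZVP//B3LYP-D3(BJ)/def2-SVP in the gas phase: the endo meta path, -15.9 kcal/mol; the endo para path, -14.7 kcal/mol, and the exo meta path, -14.4 kcal/mol, and the exo para path, -13.8 kcal/mol, about the same.

One further comparison remains, path by path. The calculation also has a barrier of 11.3 kcal/mol in electronic energy above the separated molecules at B3LYP-D3(BJ)/def2-SVP in the gas phase on the endo meta path. Beside it stands a barrier of 13.3 kcal/mol in electronic energy above the separated molecules at B3LYP-D3(BJ)/def2-SVP in the gas phase on the exo meta path. Then comes a barrier of 14.1 kcal/mol in electronic energy above the separated molecules at B3LYP-D3(BJ)/def2-SVP in the gas phase on the endo para path. The set closes with a barrier of 16.6 kcal/mol in electronic energy above the separated molecules at B3LYP-D3(BJ)/def2-SVP in the gas phase on the exo para path.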